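`O=[C:9]1[C:3](=[O:5])[CH:6]=[CH:4][CH2:8]1`

Student: How much does the barrier of this ring opening move when the level of theory changes?

Tutor: Start with the ring in which the bonds change. At the saddle point the reacting atoms C9, O5, C3, C6, C4 and C8 form a ring of six atoms. The reactant `O=[C:9]1[C:3](=[O:5])[CH:6]=[CH:4][CH2:8]1` is a five-membered carbon ring that carries two neighbouring carbonyl groups, on C9 and C3, one double bond between C6 and C4, and a methylene group at C8. The product is `O=[C:9]1[O:5]/[C:3]1=[CH:6]/[CH:4]=[CH2:8]`. Go round the six atoms one bond at a time. C9-O5 forms. C9-C8 breaks, so the carbon ring opens. C8-C4 rises to a double bond. C4-C6 drops to a single bond. C6-C3 rises to a double bond. C3-O5 drops to a single bond. What is left is a three-membered ring of C9, O5 and C3, with a chain of two double bonds hanging from C3.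

Now your question needs an energy, and an energy needs a convention. In what follows, energies are given in electronic energy at B3LYP-D3(BJ)/def2-SVP in the gas phase, unless something else is named, and a barrier is counted from the minimum at the reactant end of the path. The saddle point and the minima on both sides were optimised there, and every other level is a single point on those structures. How high is the climb at the geometry's own level? The calculation gives a barrier in electronic energy above the minimum at the reactant end of the path at B3LYP-D3(BJ)/def2-SVP in the gas phase that comes to 50.9 kcal/mol. And where does the path end? The calculation gives a reaction energy in electronic energy between the minima at the two ends of the path at B3LYP-D3(BJ)/def2-SVP in the gas phase that comes to 43.3 kcal/mol.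

What does the dispersion term do to the climb? Here, at B3LYP-D3(BJ)/def2-SVP, in electronic energy, the D3(BJ) dispersion term moves the barrier, counted from the minimum at the reactant end of the path, by 0.9 kcal/mol, which counts as about the same.

Next come the two levels with the other basis set. What happens with the first of them? The calculation says that going from B3LYP-D3(BJ)/def2-SVP to M06-2X/def2-TZVP//B3LYP-D3(BJ)/def2-SVP, in electronic energy in the gas phase, raises the barrier, counted from the minimum at the reactant end of the path, by 1.4 kcal/mol. For the end of the path it gives a reaction energy in electronic energy between the minima at the two ends of the path at M06-2X/def2-TZVP//B3LYP-D3(BJ)/def2-SVP in the gas phase that comes to 41.2 kcal/mol. And the second? There, going from B3LYP-D3(BJ)/def2-SVP to ωB97M-V/def2-TZVP//B3LYP-D3(BJ)/def2-SVP, in electronic energy in the gas phase, raises the barrier, counted from the minimum at the reactant end of the path, by 2.8 kcal/mol. The end of the path comes with a reaction energy in electronic energy between the minima at the two ends of the path at ωB97M-V/def2-TZVP//B3LYP-D3(BJ)/def2-SVP in the gas phase that comes to 44.2 kcal/mol.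

To set all four beside one another: with the saddle point and the minima on both sides kept as optimised at B3LYP-D3(BJ)/def2-SVP, the barrier in electronic energy above the minimum at the reactant end of the path in the gas phase comes to 50.9 kcal/mol at B3LYP-D3(BJ)/def2-SVP, 50.1 kcal/mol at B3LYP/def2-SVP, 52.3 kcal/mol at M06-2X/def2-TZVP and 53.8 kcal/mol at ωB97M-V/def2-TZVP.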